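The reactant `C=[CH:6][C:9](C)(C)[C:1](=O)[OH:2]` is a carboxylic acid. Its acid carbon C1 carries a carbonyl oxygen and the hydroxyl oxygen O2. Next to C1 stands C9, a carbon with four carbon neighbours: C1, two methyl groups and C6. C6 is the inner carbon of a vinyl group and is doubly bonded to a terminal methylene.

What has to happen can be read off the labelled equation `C=[CH:6][C:9](C)(C)[C:1](=O)[OH:2]>>C[C:9](C)=[C:1]=O.C=[CH:6][OH:2]`. C6-O2 forms. C9-C6 breaks, and C1-O2 breaks. C9-C1 rises to a double bond. C9 keeps its two methyl groups and ends in `C[C:9](C)=[C:1]=O`, while C6, its methylene and O2 leave as `C=[CH:6][OH:2]`. The reacting atoms C1, O2, C6 and C9 close a ring of four atoms at the transition state.

What would one expect from these structures alone? The forecaster reasoned that a four-centre exchange of this kind should be costly, and it thought that the lone pair on O2 and the two methyl groups on C9 would ease the cost only somewhat. The forecaster judged the fragmentation to be uphill, so it expected a transition state close to the products. The forecaster pictured the oxygen moving first, with C1-O2 expected to loosen as O2 swings toward C6. The carbon-carbon cleavage was expected to trail, so the forecaster assumed two stages passing through a single transition state.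

Before the path is followed, two conventions need to be fixed. For the energies, the level is B3LYP-D3(BJ)/def2-SVP in the gas phase and the energies are given in electronic energy, unless something else is named; a barrier is counted from the minimum at the reactant end of the path. For the electronic bookkeeping, the charges are IAO charges and the bond orders are of Wiberg's kind, in the IAO basis.

Where is the top of the path, and how do the three bonds of the ring stand there? In the calculation, 45% into the stretch of the path in which the bonds change, the electronic energy at B3LYP-D3(BJ)/def2-SVP in the gas phase stands at 95.3 kcal/mol above the minimum at the reactant end of the path; C6-O2 is 1.58 Å long (bond order 0.66), C9-C6 is 1.66 Å long (0.76), C1-O2 is 1.94 Å long (0.34). This is also the place of the saddle point: the transition state lies at 45% of the stretch of the path in which the bonds change.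

How high is that? The path's own level yields a 95.3 kcal/mol barrier in electronic energy above the minimum at the reactant end of the path at B3LYP-D3(BJ)/def2-SVP in the gas phase. A single-point energy on the same geometry gives a 96.9 kcal/mol barrier in electronic energy above the minimum at the reactant end of the path at ωB97M-V/def2-TZVP//B3LYP-D3(BJ)/def2-SVP in the gas phase. On the height, the blind forecast of 52.0 kcal/mol for the barrier in electronic energy above the minimum at the reactant end of the path at B3LYP-D3(BJ)/def2-SVP in the gas phase lies 43.3 kcal/mol under the calculated value.

Now the position of the saddle point. The blind forecast that the transition state would be late does not hold: judged by how far the bond changes have come, the transition state is central.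

Which bond of the ring is the one to watch beyond the top? The carbon-carbon bond, C9-C6, is where to look, and the computed path says that along the path C9-C6 lags behind C6-O2. Its own marker is that C9-C6 reaches half of its change at 65% of the stretch of the path in which the bonds change. For the bond that O2 gives up, C1-O2 reaches half of its change at 33% of that stretch. The blind forecast that C1-O2 would change before C9-C6 along the path holds: along the path C1-O2 changes before C9-C6.

Do these changes fall apart into separate episodes? As to the form of the path, the forecast that the path would run in two stages does not hold: along the path the bonds change in one stage.

What remains is the product end, where the two fragments can be looked at through the same three distances. There, 98% into the stretch of the path in which the bonds change, the electronic energy at B3LYP-D3(BJ)/def2-SVP in the gas phase stands at 58.9 kcal/mol above the minimum at the reactant end of the path; C6-O2 is 1.38 Å long (bond order 1.01), C9-C6 is 2.40 Å long (0.08), C1-O2 is 2.48 Å long (0.02).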